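`Brc1ccc(CC[S@H+:1][SiH2-:2])cc1`

S1 and Si2 stand at the end of a two-carbon chain, and the other end of that chain is tied to a benzene ring with a bromine para to it: `Brc1ccc(CC[S@H+:1][SiH2-:2])cc1>>Brc1ccc(CC[S:1][SiH3:2])cc1`.

The step drawn here, read from left to right, is a shift of a hydrogen from sulfur to silicon in the Lewis adduct of a silylene with a single thiol molecule, the second half of the insertion into the S-H bond, computed in the gas phase.

The left side is one molecule with two formal charges on neighbouring atoms: plus on S1 and minus on Si2. S1 has three bonds as drawn, one of them to H1, and the plus charge goes with a lone pair on that sulfur. The labelled structure also gives S1 a fixed handedness. Si2 has three bonds as well, two of them to hydrogens of its own, and its minus charge goes with a lone pair on the silicon.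

The right side is one neutral molecule, a silyl sulfide, and it is an isomer of the left side. S1 has two bonds here, and the centre of handedness at that sulfur is gone. Si2 has four bonds and three hydrogens, the former H1 among them. The new bond on this side is Si2-H1, and the bond that is gone is S1-H1. The plus on S1 and the minus on Si2 are both absent from the drawing of the product.

Everything here is at B3LYP-D3(BJ)/def2-SVP in the gas phase, the geometries and harmonic frequencies too; both reaction energies are taken between the reactant and the product, each at its lowest located minimum, the reactant side's energy being taken off the product side's; in this class one molecule becomes another; each species counts as an ideal gas at 1 atm, 298.15 K; what is called the entropy term is minus the temperature times the change of entropy: plus where entropy is lost, minus where it is gained. This step's reaction energy: -45.2 kcal/mol in electronic energy, -42.7 kcal/mol in free energy; the correction is +2.5 kcal/mol. As many molecules come out as went in, so free motion is neither won nor lost to speak of: the entropy term alone comes to +1.9 kcal/mol; beside the entropy term stands +0.6 kcal/mol of zero-point energy and thermal enthalpy. Over all 17,607 computed steps in which one molecule becomes another, whatever their class, none larger than 26 non-hydrogen atoms, the corrections have their median at +0.1 kcal/mol; -1.6 kcal/mol to +3.1 kcal/mol holds four in five; where no class is known, the rule by the count of molecules adds nothing to the electronic reaction energy; keep a margin of 3.0 kcal/mol. Within the class, over 141 counted steps, the correction has its median at +1.3 kcal/mol; +0.5 kcal/mol to +2.2 kcal/mol holds four of five; this step's own correction lies over that range. The class's own rule puts the reaction energy in free energy of a further step of the class at its electronic reaction energy plus 1.3 kcal/mol, margin 0.9 kcal/mol, the greatest distance from the median inside that range; at least four in five of the counted steps lie within it; the two margins come from how far the corrections scatter; the error of the level itself is in neither; this class's margin exceeds half of its median correction (0.9 kcal/mol against 1.3 kcal/mol): four in five counted steps are corrected the same way, by anything from +0.5 kcal/mol to +2.2 kcal/mol, so the class's rule gives the sign rather than the amount. On this step the rule by the count of molecules adds nothing: -45.2 kcal/mol against -42.7 kcal/mol computed, 2.5 kcal/mol apart, inside the count's margin of 3.0 kcal/mol. By the class's rule the estimate is -45.2 kcal/mol plus 1.3 kcal/mol, or -43.9 kcal/mol: a gap of 1.2 kcal/mol to the computed -42.7 kcal/mol, outside that rule's margin of 0.9 kcal/mol; of the two the class's rule lands nearer.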